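Study notes on one step, drawn with its labels: `[H]/N=[CH:6]\[N:9](C)/[C:8](C)=[CH:4]\C>>[H]/N=[CH:6]\[CH:4](C)/[C:8](C)=[N:9]\C`.

The forecaster pictured a shift of C6 across the three-atom unit N9-C8-C4, with C6 keeping its own double bond to the outer nitrogen. Off the drawing: C6-C4 forms and N9-C6 breaks, while N9-C8 rises to a double bond and C8-C4 drops to a single bond. Methyl groups stand on N9, C8 and C4 on both sides of the arrow.

The forecaster reasoned that a shift of this kind has no orbital-allowed route of low energy. It expected a four-membered arrangement, with C6 partly bonded to both N9 and C4. The forecaster argued that polarity should help here. It expected the electrons of N9-C6 to slide toward the outer imine nitrogen, and it expected the double bond at C4 to deliver electron density to C6. The forecaster judged that this zwitterion-like character should soften the cost of the arrangement. It thought the methyl groups on C8 and C4 should support positive character at C8, and it thought the methyl on N9 should support the nitrogen as it became iminium-like. The forecaster still judged a four-centre migration of a doubly bonded carbon to be demanding, and it put a figure on the barrier from that.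

For the position of the transition state, the forecaster reasoned that breaking and making should be tightly coupled in a four-membered cycle. It also assumed that the two ends should be of comparable stability, and it concluded that the transition state should be central. On the lengths, the forecaster expected N9-C6 to stretch from a short, amide-like start. It expected the forming C6-C4 contact to be the longer of the two, since carbon-carbon contacts should form later than nitrogen-carbon ones break.

Now the calculation. The reacting atoms C6, N9, C8 and C4 form a ring of four atoms at the transition state. This saddle point carries a single imaginary frequency of 588i cm-1. N9-C6 makes up 60% of the stretching of the two forming and breaking bonds in the imaginary mode, and C6-C4 makes up 40% of the stretching of the two forming and breaking bonds in the imaginary mode.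

One convention before any energy: barriers are counted from the minimum at the reactant end of the path; unless something else is named they are given in electronic energy, in the gas phase, at M06-2X/def2-TZVP//B3LYP-D3(BJ)/def2-SVP. The climb for this shift comes out as a barrier of 82.5 kcal/mol in electronic energy above the minimum at the reactant end of the path at M06-2X/def2-TZVP//B3LYP-D3(BJ)/def2-SVP in the gas phase. The blind forecast of 38.0 kcal/mol for the barrier in electronic energy above the minimum at the reactant end of the path at M06-2X/def2-TZVP//B3LYP-D3(BJ)/def2-SVP in the gas phase came out 44.5 kcal/mol too low. Next in these notes comes a reaction energy of 6.2 kcal/mol in electronic energy between the minima at the two ends of the path at M06-2X/def2-TZVP//B3LYP-D3(BJ)/def2-SVP in the gas phase. At this level the ends lie further apart in energy than the forecaster assumed, with the product end the higher.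

On to the geometry. For the breaking bond, the optimised structures have N9-C6 at 1.38 Å at the reactant end of the path and N9-C6 at 2.13 Å at the transition state. The forecast of 1.95 Å for N9-C6 came out 0.18 Å too short. Two values are worth keeping for the forming bond: C6-C4 at 1.52 Å at the product end of the path and C6-C4 at 2.28 Å at the transition state. The forecast of 2.10 Å for C6-C4 came out 0.18 Å too short.

A note for reading the electronic side: charges are IAO charges and bond orders are Wiberg bond orders in the IAO basis, at B3LYP-D3(BJ)/def2-SVP. The saddle point has C6-C4 with a bond order of 0.26 at the transition state and N9-C6 with a bond order of 0.27. Inside the unit that the carbon crosses stand N9-C8 with a bond order of 1.21 and C8-C4 with a bond order of 1.27. For the charges, N9 has -0.18 e on N9 at the reactant end of the path and -0.39 e on N9 at the transition state. N9 grows more negative, so the forecaster's guess that it would become iminium-like does not hold. The migrating carbon has 0.12 e on C6 at the reactant end of the path and 0.13 e on C6 at the transition state. The receiving carbon has -0.16 e on C4 at the reactant end of the path and -0.20 e on C4 at the transition state.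

How far have the two main bonds come? C6-C4 has covered 25% of the way to its product bond order, and N9-C6 has covered 77% of the way to its product bond order. The two forming and breaking bonds have made 51% of their change in bond order on average, with a synchronicity of 0.49 at the transition state. By this measure, breaking and making are less tightly coupled than the forecaster expected. On where the saddle point sits along the path, the blind forecast that the transition state would be central holds: the transition state is central.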